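A: Read the groups off the drawing: `O=[C:7]1[CH2:3][CH:6]=[C:5]1c1ccncc1>>O=[C:7]=[C:5](c1ccncc1)[CH:6]=[CH2:3]`. On C7 sits the carbonyl oxygen, on C5 the pyridyl group, and C3 is a methylene end joined to C6.

B: And the ring itself?

A: The reactant has a four-membered carbon ring, and the product has none. C7-C3 breaks. C7-C5 rises to a double bond, C6-C3 rises to a double bond, and C5-C6 drops to a single bond. As drawn, from left to right, this step is an electrocyclic ring opening of a cyclobutenone to a vinylketene.

B: What would one predict from those structures alone, before any energy?

A: The forecaster reasoned that opening a four-membered ring holding a carbonyl carbon should release energy. It reasoned that the ketene, a high-energy group, should largely offset that gain. The forecaster expected the pyridyl group on C5 to conjugate with the C7-C5 double bond and to bring down both the barrier and the reaction energy. The forecaster concluded that the reaction should be uphill.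

B: So how high is the climb?

A: What follows is electronic energy at ωB97M-V/def2-TZVP on geometries from B3LYP-D3(BJ)/def2-SVP in the gas phase wherever nothing else is named, with each barrier counted from the reactant at its lowest located minimum. The calculation gives a barrier of 28.3 kcal/mol in electronic energy above the reactant at its lowest located minimum at ωB97M-V/def2-TZVP//B3LYP-D3(BJ)/def2-SVP in the gas phase. The blind forecast of 30.0 kcal/mol for the barrier in electronic energy above the reactant at its lowest located minimum at ωB97M-V/def2-TZVP//B3LYP-D3(BJ)/def2-SVP in the gas phase came out 1.7 kcal/mol too high, which counts as a hit.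

B: That is one number for one saddle point. What do other levels give for the same structures?

A: On the geometries optimised at B3LYP-D3(BJ)/def2-SVP, the saddle point's and those of the minima on both sides, the barrier in electronic energy above the reactant at its lowest located minimum in the gas phase comes to 25.7 kcal/mol at B3LYP-D3(BJ)/def2-SVP, 26.7 kcal/mol at B3LYP/6-31G(d), 24.0 kcal/mol at B3LYP-D3(BJ)/def2-TZVP and 28.3 kcal/mol at ωB97M-V/def2-TZVP.

B: And set against the level of the geometries themselves?

A: Going from B3LYP-D3(BJ)/def2-SVP to B3LYP/6-31G(d)//B3LYP-D3(BJ)/def2-SVP, in electronic energy in the gas phase, moves the barrier, counted from the reactant at its lowest located minimum, by 1.0 kcal/mol, which counts as about the same. Going from B3LYP-D3(BJ)/def2-SVP to B3LYP-D3(BJ)/def2-TZVP//B3LYP-D3(BJ)/def2-SVP, in electronic energy in the gas phase, lowers the barrier, counted from the reactant at its lowest located minimum, by 1.8 kcal/mol.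

B: Where does the step lead?

A: The path ends on a reaction energy in electronic energy between the minima at the two ends of the path at B3LYP-D3(BJ)/def2-SVP in the gas phase that comes to 0.3 kcal/mol. The calculation adds a reaction energy in electronic energy between the minima at the two ends of the path at ωB97M-V/def2-TZVP//B3LYP-D3(BJ)/def2-SVP in the gas phase that comes to 1.4 kcal/mol. The step also has a reaction energy in electronic energy between the separate, relaxed molecules of the two sides at ωB97M-V/def2-TZVP//B3LYP-D3(BJ)/def2-SVP in the gas phase that comes to 1.4 kcal/mol. The blind forecast of 6.0 kcal/mol for the reaction energy in electronic energy between the separate, relaxed molecules of the two sides at ωB97M-V/def2-TZVP//B3LYP-D3(BJ)/def2-SVP in the gas phase came out 4.6 kcal/mol too high.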